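`FC(F)[N+:8]([B-:2](F)(F)[CH2:9][CH:4]=[CH2:6])=[CH2:5]>>FC(F)[N:8]([B:2](F)F)[CH2:5][CH2:6][CH:4]=[CH2:9]`

`CC(C)[N+:8]([B-:2](F)(F)[CH2:9][CH:4]=[CH2:6])=[CH2:5]>>CC(C)[N:8]([B:2](F)F)[CH2:5][CH2:6][CH:4]=[CH2:9]`

Taken from left to right as drawn, each of the two reactions is a transfer of the allyl group from boron to the imine carbon within the adduct of an allylborane with an imine, over a ring of six, giving an aminoborane.

The single change between the two structures is the group on N8: a difluoromethyl group in the difluoromethyl member, an isopropyl group in the isopropyl member. The left-hand side of each reaction is one molecule with two formal charges, positive on N8 and negative on B2. N8 is joined by a double bond to the methylene carbon C5 and by a single bond to B2. B2 holds two fluorine atoms and an allyl chain attached through C9, with the double bond of that chain between C4 and C6. The right-hand side is one molecule with no formal charges: B2 has three bonds, to N8 and the two fluorine atoms, and N8 bears B2, the group and the chain C5, C6, C4, C9. The new bond is C6-C5, and C9-B2 is lost. C6-C4 and N8-C5 each drop to a single bond, and C4-C9 rises to a double bond. These changes are the same in both members. On both sides the group sits on N8, itself one end of N8-C5, and one atom away from C5 and B2.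

Lower means more negative or less positive, and a lower member is named only where the two differ by more than 1.0 kcal/mol; the four reaction energies are electronic energies, computed at B3LYP-D3(BJ)/def2-SVP; the structures of reactants and products were optimised once, in the gas phase, and both media use them; a reaction energy is, for both members, the difference between the reactant and the product, each at its lowest located minimum, left-hand side subtracted from right-hand side.

In the gas phase, -35.8 kcal/mol is computed as the reaction energy of the difluoromethyl member, -25.1 kcal/mol as that of the isopropyl member; the two differ by 10.7 kcal/mol, with the difluoromethyl member the lower.

The reaction energies in a conductor-like polarizable continuum model of acetonitrile are -30.4 kcal/mol (the difluoromethyl member) and -19.0 kcal/mol (the isopropyl member); the two differ by 11.4 kcal/mol, with the difluoromethyl member the lower.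

The difference, the isopropyl member's reaction energy less the difluoromethyl member's, is itself a reaction energy: that of a formal exchange, the isopropyl member's reaction run forwards and the difluoromethyl member's run backwards.

As the medium changes, the difluoromethyl member's reaction energy shifts by +5.4 kcal/mol, the isopropyl member's by +6.1 kcal/mol; that takes the difference from +10.7 kcal/mol to +11.4 kcal/mol: a change of 0.7 kcal/mol.

In this class, where 182 pairs of 134 reactions are counted, the median sizes are 5.5 kcal/mol for the shift of a reaction energy and 0.6 kcal/mol for the change of a difference; in eight pairs out of ten the change stays at 1.2 kcal/mol or less; 102 pairs can be ranked in the gas phase, and in the conductor-like model of acetonitrile the ranking is unchanged in 86, reversed in none and lost, as too close, in 16; this pair was itself counted for the class.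

If a further pair from the class is to be judged, no correction is applied: the difference in the gas phase is taken over in the conductor-like model of acetonitrile, and eight times out of ten that misses by 1.2 kcal/mol or less; of the 102 ranked pairs the ranking survives in 86; a difference changes by 0.6 kcal/mol in the median, a reaction energy on its own shifts by 5.5 kcal/mol: at least twice as much; whether the continuum model is right in itself, these counts do not say.

For this pair the rule is off by 0.7 kcal/mol, a miss within the 1.2 kcal/mol that covers eight pairs in ten; the ranking is the same both times: the difluoromethyl member lies lower in the gas phase and in the conductor-like model of acetonitrile.

How often such an estimate holds was counted on some computed cases of the class; for further cases it may hold less often.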